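The bonds that have to be made and broken are read off the labelled reaction `CCOc1cccc([C:4]#[N+:2][S-:1])c1.C[CH:9]=[CH2:3]>>CCOc1cccc([C:4]2=[N:2][S:1][CH2:3][C@@H:9]2C)c1`. The step drawn here, read from left to right, is a 1,3-dipolar cycloaddition of a nitrile sulfide to an alkene. Two bonds form, C4-C9 and S1-C3. C4-N2, a triple bond on the reactant side, stands as a double bond on the product side, and the double bond C9-C3 drops to a single bond. On the left stands the nitrile sulfide `CCOc1cccc([C:4]#[N+:2][S-:1])c1`, a chain of the three atoms C4, N2 and S1, with a formal positive charge on N2 and a formal negative charge on S1. C4 carries a benzene ring, and that ring bears an ethoxy group in the meta position relative to C4. S1 has N2 as its sole neighbour. Its partner is propene, `C[CH:9]=[CH2:3]`, in which C9 carries a methyl group and one hydrogen, while C3 is a methylene end with two hydrogens. On the right stands `CCOc1cccc([C:4]2=[N:2][S:1][CH2:3][C@@H:9]2C)c1`, a neutral molecule with no formal charges, which contains a five-membered ring. The ring atoms run in the order C4, N2, S1, C3, C9. C4 ends with three neighbours: N2, C9 and the benzene ring. S1 now links N2 and C3, and C3 has S1, C9 and its two hydrogens as neighbours. C9 has four different neighbours, namely C4, C3, the methyl carbon and a hydrogen, and it is drawn with one defined configuration. One set of geometries, optimised at B3LYP-D3(BJ)/def2-SVP, serves both levels; the energies are electronic, in the gas phase; a reaction energy is the difference between the separate, relaxed molecules of the two sides. The reaction energy of this step is -43.2 kcal/mol at B3LYP-D3(BJ)/def2-SVP, -50.9 kcal/mol at ωB97M-V/def2-TZVP: the reaction energy shifts by -7.7 kcal/mol. For this class (792 counted steps), the median shift is -7.6 kcal/mol, with eight of ten between -9.4 kcal/mol and -6.3 kcal/mol; this step is among those counted and lies inside that span. For a further step in this class, take 7.6 kcal/mol off its reaction energy at B3LYP-D3(BJ)/def2-SVP to estimate the one at ωB97M-V/def2-TZVP, allowing 1.8 kcal/mol (how far the span above reaches from its median); that margin is on the change of level alone. For this step the rule yields -43.2 kcal/mol less 7.6 kcal/mol, that is -50.8 kcal/mol, where ωB97M-V/def2-TZVP gives -50.9 kcal/mol; 0.1 kcal/mol apart, inside the margin.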